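Look first at what sits on the reacting atoms in `C/[N+:1]([O-:8])=[CH:5]/c1cccc(C(F)(F)F)c1.CS[C:9]#[CH:6]>>CS[C:9]1=[CH:6][C@H:5](c2cccc(C(F)(F)F)c2)[N:1](C)[O:8]1`. The left-hand molecule has a carbon-nitrogen double bond, with a formal plus charge on N1. N1 also carries a methyl group and O8, and O8 bears the formal minus charge. At the other end of that double bond, C5 carries one hydrogen and a phenyl ring with a trifluoromethyl group on it. In the partner, C9 carries a methylthio group through sulfur, and C6 carries one hydrogen.

Which bonds change between the two sides? Two bonds form: C5-C6 and O8-C9. These close a five-membered ring made of C5, C6, C9, O8 and N1. C5-N1 drops to a single bond. C6-C9 is drawn triple on the left and double on the right, and the ring of the product keeps that double bond between C6 and C9.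

What kind of step is this?

The step drawn here, read from left to right, is a 1,3-dipolar cycloaddition of a nitrone to an alkyne.

Where was its geometry found? The saddle point and the minima on both sides were optimised at B3LYP-D3(BJ)/def2-SVP in the gas phase. At the saddle point, the reacting atoms form a ring of five atoms. Every other level here is a single point on those optimised structures.

The structures leave the energies open. How high is the saddle point at the level of the optimisation? As for the convention, unless something else is named, barriers are counted from the separated molecules and given in electronic energy, in the gas phase, at B3LYP-D3(BJ)/def2-SVP. On that footing the calculation arrives at a barrier of 9.2 kcal/mol above the separated molecules, in electronic energy at B3LYP-D3(BJ)/def2-SVP in the gas phase.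

What do the single points give for the same saddle point? The first of them gives a barrier of 16.3 kcal/mol above the separated molecules, in electronic energy at B3LYP/6-31G(d)//B3LYP-D3(BJ)/def2-SVP in the gas phase. Another yields a barrier of 11.4 kcal/mol above the separated molecules, in electronic energy at PBE0-D3(BJ)/def2-TZVP//B3LYP-D3(BJ)/def2-SVP in the gas phase. The remaining one comes to a barrier of 12.0 kcal/mol above the separated molecules, in electronic energy at ωB97X-D/def2-SVP//B3LYP-D3(BJ)/def2-SVP in the gas phase.

What lies between the two ends of the step? For the optimisation's own level, the answer is a reaction energy of -44.4 kcal/mol between the separate, relaxed molecules of the two sides, in electronic energy at B3LYP-D3(BJ)/def2-SVP in the gas phase. The first single point yields a reaction energy of -39.6 kcal/mol between the separate, relaxed molecules of the two sides, in electronic energy at B3LYP/6-31G(d)//B3LYP-D3(BJ)/def2-SVP in the gas phase. Next comes a reaction energy of -46.7 kcal/mol between the separate, relaxed molecules of the two sides, in electronic energy at PBE0-D3(BJ)/def2-TZVP//B3LYP-D3(BJ)/def2-SVP in the gas phase. The remaining one gives a reaction energy of -50.6 kcal/mol between the separate, relaxed molecules of the two sides, in electronic energy at ωB97X-D/def2-SVP//B3LYP-D3(BJ)/def2-SVP in the gas phase.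

How far does each single-point barrier stand from the one at the level of the optimisation? Taking the levels in the same order, set against B3LYP-D3(BJ)/def2-SVP, B3LYP/6-31G(d)//B3LYP-D3(BJ)/def2-SVP raises the barrier, counted from the separated molecules, by 7.1 kcal/mol; both barriers are in electronic energy in the gas phase. Next, set against B3LYP-D3(BJ)/def2-SVP, PBE0-D3(BJ)/def2-TZVP//B3LYP-D3(BJ)/def2-SVP raises the barrier, counted from the separated molecules, by 2.2 kcal/mol; both barriers are in electronic energy in the gas phase. Finally, set against B3LYP-D3(BJ)/def2-SVP, ωB97X-D/def2-SVP//B3LYP-D3(BJ)/def2-SVP raises the barrier, counted from the separated molecules, by 2.8 kcal/mol; both barriers are in electronic energy in the gas phase.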